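The question: for the step `CC(C)[N:7]=[N+:8]=[N-:6].C[C:3]#[C:2]Br>>CC(C)[n:7]1[n:8][n:6][c:3](C)[c:2]1Br`, which bonds change between which atoms, and what does each reacting atom carry?

An isopropyl group sits on N7 of the azide `CC(C)[N:7]=[N+:8]=[N-:6]`, while a methyl group sits on C3 and a bromine atom on C2 of the alkyne `C[C:3]#[C:2]Br`. The step drawn here, read from left to right, is a 1,3-dipolar cycloaddition of an azide to an alkyne.

The azide is a chain of three nitrogen atoms, N7, N8 and N6, drawn with two double bonds, a formal positive charge on the central N8 and a formal negative charge on the terminal N6. N7 is the one nitrogen of the chain that bears a carbon group; the carbon bonded to it carries two methyl groups and one hydrogen. N6 is bonded to N8 alone. In the alkyne, C2 and C3 are joined by a triple bond, and neither bears a hydrogen.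

Two bonds form: N7-C2 joins the isopropyl-bearing nitrogen to the bromine-bearing carbon, and N6-C3 joins the terminal nitrogen to the methyl-bearing carbon. No bond breaks: N7-N8, N8-N6 and C2-C3 all remain as links between the same atoms. At the saddle point the reacting atoms N7, N8, N6, C3 and C2 form a ring of five atoms.

The product is a neutral triazole, its five-membered ring closed by the two new bonds. N7 now bears the isopropyl group and two ring neighbours, and the formal charges of the azide are gone.

The geometries come from B3LYP-D3(BJ)/def2-SVP; the barriers, electronic energies in the gas phase, count from the separated molecules. From B3LYP/def2-SVP to B3LYP-D3(BJ)/def2-SVP this step's barrier goes from 21.8 kcal/mol to 14.4 kcal/mol: by -7.4 kcal/mol. Among the 125 steps of its class computed alike the median move is -6.6 kcal/mol; between -8.0 kcal/mol and -5.2 kcal/mol lie eight of ten: this step lies inside that span. Add the class's median to a barrier at B3LYP/def2-SVP: in eight of ten or more of these steps the sum lay within 1.4 kcal/mol of the barrier at B3LYP-D3(BJ)/def2-SVP; on a next step of the class allow for as much. For this step the sum is 15.2 kcal/mol and the barrier at B3LYP-D3(BJ)/def2-SVP 14.4 kcal/mol: 0.8 kcal/mol apart, within the allowance.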